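`CC(=O)N(C)c1cccc(-[n:7]2[n:5][n:4][c:8](C)[n:6]2)c1`

C8 carries a methyl group. N7 carries an aryl ring whose meta position holds an amide group with a methyl on its nitrogen. N4 and N5 carry no group at all. The central ring of the reactant has five members, four nitrogens and one carbon. The step as drawn is `CC(=O)N(C)c1cccc(-[n:7]2[n:5][n:4][c:8](C)[n:6]2)c1>>CC(=O)N(C)c1cccc([N-:7][N+:6]#[C:8]C)c1.[N:5]#[N:4]`. The step drawn here, read from left to right, is a loss of dinitrogen from a 2,5-disubstituted tetrazole to a nitrile imine. C8-N4 and N7-N5 break, so N4 and N5 leave as dinitrogen. N7, N6 and C8 remain as an open chain, with the aryl ring on N7 and the methyl group on C8.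

What has to be known now is the price of that break-up, and whether the products repay it. From the structures one would expect the loss of the ring to cost energy, and that the triple bond of the leaving dinitrogen and the new nitrogen-carbon triple bond would pay much of it back. The forecaster reasoned that the charge-separated nitrile imine would leave the electronic energy of the step positive. The barrier should lie above the reaction energy, since the transition state would still have partly broken bonds and lack the full triple bonds of the products.

Which number, though, deserves the name of barrier? A convention has to come before any value. Unless something else is named, an energy here is an electronic energy at ωB97M-V/def2-TZVP on geometries from B3LYP-D3(BJ)/def2-SVP in the gas phase, and a barrier is counted from the minimum at the reactant end of the path. On that footing the calculation gives a 45.8 kcal/mol barrier in electronic energy above the minimum at the reactant end of the path at ωB97M-V/def2-TZVP//B3LYP-D3(BJ)/def2-SVP in the gas phase. The blind forecast of 40.0 kcal/mol for the barrier in electronic energy above the minimum at the reactant end of the path at ωB97M-V/def2-TZVP//B3LYP-D3(BJ)/def2-SVP in the gas phase was 5.8 kcal/mol too low.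

Does that value survive a change in the kind of energy? Zero-point energy enters next, with a 42.2 kcal/mol barrier in electronic energy with zero-point energy above the minimum at the reactant end of the path at ωB97M-V/def2-TZVP//B3LYP-D3(BJ)/def2-SVP in the gas phase. For enthalpy the path has a 42.8 kcal/mol barrier in enthalpy above the minimum at the reactant end of the path at ωB97M-V/def2-TZVP//B3LYP-D3(BJ)/def2-SVP in the gas phase. Free energy brings a 41.8 kcal/mol barrier in free energy (harmonic, 1 atm) above the minimum at the reactant end of the path at ωB97M-V/def2-TZVP//B3LYP-D3(BJ)/def2-SVP in the gas phase. The treatment of low modes after Grimme gives each vibration an entropy between that of a harmonic oscillator and that of a free rotor, the softer vibrations standing closer to the rotor, and it leaves zero-point energy and enthalpy harmonic. With that treatment the path carries a 41.7 kcal/mol barrier in free energy (low modes after Grimme, 1 atm) above the minimum at the reactant end of the path at ωB97M-V/def2-TZVP//B3LYP-D3(BJ)/def2-SVP in the gas phase. The standard state remains to be checked: the low-mode route then gives a 41.7 kcal/mol barrier in free energy (low modes after Grimme, 1 M) above the minimum at the reactant end of the path at ωB97M-V/def2-TZVP//B3LYP-D3(BJ)/def2-SVP in the gas phase.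

And if the geometries stay put while the method changes? The barrier in electronic energy above the minimum at the reactant end of the path in the gas phase, always with the saddle point and the minima on both sides as optimised at B3LYP-D3(BJ)/def2-SVP, comes to 38.3 kcal/mol at B3LYP-D3(BJ)/def2-SVP, 37.6 kcal/mol at B3LYP/6-31G(d), 44.1 kcal/mol at M06-2X/6-311+G(d,p), 44.6 kcal/mol at PBE0-D3(BJ)/def2-TZVP and 45.8 kcal/mol at ωB97M-V/def2-TZVP.

What happens once a continuum surrounds the path? Going from the gas phase to a conductor-like polarizable continuum model of acetonitrile at B3LYP-D3(BJ)/def2-SVP, in electronic energy, raises the barrier, counted from the minimum at the reactant end of the path, by 1.1 kcal/mol, while going from the gas phase to a conductor-like polarizable continuum model of toluene at B3LYP-D3(BJ)/def2-SVP, in electronic energy, moves the barrier, counted from the minimum at the reactant end of the path, by 0.7 kcal/mol, which counts as about the same.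

Where does the step lead? The path ends with a reaction energy of 19.1 kcal/mol in electronic energy between the minima at the two ends of the path at ωB97M-V/def2-TZVP//B3LYP-D3(BJ)/def2-SVP in the gas phase. The blind forecast of 13.0 kcal/mol for the reaction energy in electronic energy between the minima at the two ends of the path at ωB97M-V/def2-TZVP//B3LYP-D3(BJ)/def2-SVP in the gas phase was 6.1 kcal/mol too low. The products also show a reaction energy of 17.4 kcal/mol in electronic energy between the minima at the two ends of the path at B3LYP-D3(BJ)/def2-SVP in the gas phase.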